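The groups on and next to the reacting atoms can be read from the labelled reaction `C[N+:4](=[CH2:8])[CH2-:6].CC(=O)N[CH:5]=[CH2:7]>>CC(=O)N[C@@H:5]1[CH2:6][N:4](C)[CH2:8][CH2:7]1`. The step drawn here, read from left to right, is a 1,3-dipolar cycloaddition of an azomethine ylide to an alkene. Two molecules stand on the left. One of them, `[CH2:8]=[N+:4]([CH2-:6])C`, has a positive formal charge on N4, which is joined by a double bond to the methylene carbon C8 and by a single bond to C6, a methylene end with a negative formal charge. A methyl group sits on N4. The other, `[CH2:7]=[CH:5]NC(C)=O`, is a secondary amide whose nitrogen bears a vinyl group: C5 is the vinyl carbon that carries the acetamido group, and C7 is the unsubstituted methylene end, joined to C5 by a double bond. One molecule stands on the right, `CC(=O)N[C@H:5]1[CH2:7][CH2:8][N:4](C)[CH2:6]1`, a pyrrolidine whose five-membered ring consists of C5, C6, N4, C8 and C7. Two bonds form: C8-C7 joins the methylene end of the alkene to the carbon doubly bonded to nitrogen in the ylide, and C6-C5 joins the negatively charged end to the carbon bearing the acetamido group. C8-N4 drops to a single bond, and C7-C5 drops to a single bond. The formal charges on N4 and C6 are absent from the product, whose ring nitrogen is a neutral tertiary amine. C5 is a stereocentre of the product, drawn as one enantiomer. The class is one in which two molecules become one; both reaction energies are differences between the separate, relaxed molecules of the two sides, product side less reactant side; a single level serves throughout, B3LYP-D3(BJ)/def2-SVP in the gas phase, for geometries and harmonic frequencies too. The electronic reaction energy of this step, -67.0 kcal/mol, becomes -60.8 kcal/mol with zero-point energy: the correction amounts to +6.2 kcal/mol. Joining two molecules into one turns part of their free motion into vibrations; each vibration holds zero-point energy even at absolute zero, and the product side carries more of that energy. Over 22,029 computed steps of every class in which two molecules become one (up to 28 non-hydrogen atoms), +4.5 kcal/mol is the median correction, and from +3.4 kcal/mol to +5.6 kcal/mol lie four in five; a step of an unknown class can go by this: add 4.5 kcal/mol to its electronic reaction energy, give or take 1.1 kcal/mol. That count is mostly of cycloadditions, though, and a whole class of any kind can lie outside its margin. +5.2 kcal/mol is the median correction of 449 counted steps of this one class; four in five of them lie from +4.6 kcal/mol to +6.3 kcal/mol; this step lies inside that range. To estimate the reaction energy with zero-point energy of a further step of this class, add 5.2 kcal/mol to its electronic reaction energy and allow 1.1 kcal/mol, that range's farthest reach from its median; both margins are on the correction between the two kinds of energy, neither on the level's own error. On this step, by the count of molecules alone, -67.0 kcal/mol plus 4.5 kcal/mol gives -62.5 kcal/mol, 1.7 kcal/mol from the computed -60.8 kcal/mol: outside the count's margin of 1.1 kcal/mol. By the class's rule the estimate is -67.0 kcal/mol plus 5.2 kcal/mol, or -61.8 kcal/mol: a gap of 1.0 kcal/mol to the computed -60.8 kcal/mol, inside that rule's margin of 1.1 kcal/mol; of the two the class's rule lands nearer.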